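On the board we have `[RhH:4]<-1(<-[CH:3](=[CH2:1]1)COC(=O)c1c(C)nc2n(CCC#CC)ncc2c1N)(<-[C-]#[O+])(<-[C-]#[O+])<-[P:5](C(C)C)(C(C)C)C(C)C>>[Rh:4](<-[P:5](C(C)C)(C(C)C)C(C)C)([C@H:3](COC(c1c(C)nc2n(ncc2c1N)CCC#CC)=O)[CH3:1])(<-[C-]#[O+])<-[C-]#[O+]`. As drawn, C1-H4 forms, and Rh4-H4 and Rh4-C1 break. The step is a hydride shift from rhodium to the end carbon of a bound alkene. Arrows in the drawing mark atoms through which ligands lend electrons to the metal, and arrows from neighbouring carbons stand for one side-on hold. At the start Rh4 carries triisopropylphosphine and two carbon monoxide ligands. We also read H4 on the metal and the alkene held through C1 and C3, with the allyl ester arm on C3 running out to a pyridine ring fused to a pyrazole ring, which carries an alkyne chain. The source of both geometries and energies is OrbMol v2 (a neural network potential).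

A forecaster saw the kind of step, the drawing and a short note on the start, and no number. It read the metal as an electron-saturated hydride and noticed that H4 sat apart from the alkene, so the alkene had to rotate and the ligands had to shift before C1 could reach H4. That turning, it reasoned, added to the climb, as the alkene gave up its best return of electrons from a metal that the carbonyls already left electron-poor. It judged hydride migration easy and compact in itself, yet it saw the triisopropylphosphine placed beside a secondary alkyl carrying the ester arm, and it settled on a moderate barrier. It took the product for an unsaturated alkyl, perhaps eased by a weak contact, and weighed the new carbon-hydrogen and metal-carbon bonds against the lost alkene hold and metal-hydrogen bond. With relief from lower coordination set against branched crowding, it called the step only mildly downhill. It placed the saddle early to middling, with the hydrogen still held closely by the metal.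

Now we put the calculation beside that forecast. OrbMol v2 imitates ωB97M-V/def2-TZVPD, and a small network trained at this level on like steps corrected the electronic energies. One arrangement of the ligands was computed. Values are gas-phase electronic energy, counted from the starting minimum. We reach a saddle point 14.2 kcal/mol above the start. A single initial conformer stands behind the barrier. The step ends 6.8 kcal/mol below its start, which leaves a return barrier of 21.0 kcal/mol. The guess of 12.0 kcal/mol for the barrier came out 2.2 kcal/mol too low. The forecast of -3.0 kcal/mol for end minus start ended up 3.8 kcal/mol too high.

Next we walk the hydrogen across. The alkene starts turned across the bond from Rh4 to H4 and must line up on the way. Rh4-H4 runs from 1.56 Å in the starting form to 1.62 Å at the top of the barrier, and C1-H4 is 1.62 Å at the top of the barrier and 1.09 Å in the final form. For Rh4-H4 at the saddle the guess stood at 1.63 Å, 0.01 Å too long, and on C1-H4 in the transition state the forecaster gave 1.72 Å, which is 0.10 Å too long. We then sketch the ring of atoms Rh4, H4, C1 and C3. Rh4-C1 is 2.26 Å at the top of the barrier, and Rh4-C3 is 2.15 Å at the top of the barrier. At the top of the barrier the angle C3-Rh4-H4 comes to 78°, and the angle Rh4-H4-C1 is 89° at the top of the barrier. C3-C1 moves from 1.40 Å in the starting form to 1.42 Å at the top of the barrier and to 1.53 Å in the final form. Rh4-P5 is 2.42 Å in the starting form and 2.35 Å at the top of the barrier. A last line for the board: the electronic energies include no zero-point energy, and a hydrogen moves in this step.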